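I have one starting molecule, `COC/[CH:6]=[CH:8]/[O:9][CH2:2]/[CH:3]=[CH:4]/C`, and two paths leading out of it. Both paths make and break the very same bonds. What differs is the name of the path, chair or boat, and the product it delivers.

I read the chain atom by atom. C6 and C8 are joined by a double bond, and C6 carries the methoxymethyl group. C8 is bonded to O9. O9 is bonded to C2. C2 is bonded to C3, and C3 and C4 are joined by the second double bond. C4 carries the methyl group. I now have the whole skeleton.

The chair path runs `COC/[CH:6]=[CH:8]/[O:9][CH2:2]/[CH:3]=[CH:4]/C>>COC[C@H:6]([C@@H:4](C)[CH:3]=[CH2:2])[CH:8]=[O:9]`. The boat path runs `COC/[CH:6]=[CH:8]/[O:9][CH2:2]/[CH:3]=[CH:4]/C>>COC[C@H:6]([C@H:4](C)[CH:3]=[CH2:2])[CH:8]=[O:9]`. I write down the changes once, as they hold for both. C6-C4 forms. O9-C2 breaks. C8-O9 rises to a double bond, and an aldehyde group appears there. C2-C3 rises to a double bond, and a vinyl group appears there. C6-C8 drops to a single bond. C3-C4 drops to a single bond.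

The reacting atoms form a ring of six atoms at the transition state: C6, C8, O9, C2, C3 and C4. On one path this ring is a chair. On the other it is a boat.

Now the two products. The chair path gives `[CH2:2]=[CH:3][C@H:4](C)[C@H:6]([CH:8]=[O:9])COC`. The boat path gives `[CH2:2]=[CH:3][C@@H:4](C)[C@H:6]([CH:8]=[O:9])COC`. I compare the labelled forms, and they differ in the drawn configuration at C4.

That settles the fork, and the open questions are clear to me. How long are the two changing bonds at each transition state? Which of them has come further? How high is each barrier?

I take the chair path now. The optimised chair structure has lengths of 2.40 Å for C6-C4 and 2.02 Å for O9-C2 at the chair transition state. To judge progress I need one convention: by bond order is meant the Wiberg bond order in the IAO basis, at B3LYP-D3(BJ)/def2-SVP. Which bond has come further here? At the chair transition state, O9-C2 is further along than C6-C4.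

I move to the boat path. The optimised boat structure has lengths of 2.45 Å for C6-C4 and 2.06 Å for O9-C2 at the boat transition state. I ask the same question of it. At the boat transition state, O9-C2 is further along than C6-C4.

Both saddle points are in place, and I turn to energies. What follows is electronic energy at ωB97M-V/def2-TZVP on geometries from B3LYP-D3(BJ)/def2-SVP in the gas phase wherever nothing else is named, with each barrier counted from the reactant at its lowest located minimum. Both paths start from the one reactant, and I need the climb on each. The calculation finds that going from the chair path to the boat path raises the barrier in electronic energy above the reactant at its lowest located minimum at ωB97M-V/def2-TZVP//B3LYP-D3(BJ)/def2-SVP in the gas phase by 2.4 kcal/mol, from 35.0 kcal/mol to 37.4 kcal/mol. With both numbers in hand, the chair path is favoured over the boat path, of the paths computed.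

What sets the two transition states apart? I take the forming bond. C6-C4 at the chair transition state, 2.40 Å, is shorter than that bond at the boat transition state, 2.45 Å. I take the breaking bond. O9-C2 at the chair transition state, 2.02 Å, is shorter than that bond at the boat transition state, 2.06 Å.

Do the paths part in how far each bond has changed? The two paths are about the same in the share of its change in bond order that C6-C4 has made and the share of its change in bond order that O9-C2 has made, all at the transition state. Where on the path does each saddle point stand? The transition state is central in both paths.

Now I look at the two products. The reaction energy in electronic energy between the separate, relaxed molecules of the two sides at ωB97M-V/def2-TZVP//B3LYP-D3(BJ)/def2-SVP in the gas phase on the chair path, -15.2 kcal/mol, and that on the boat path, -15.7 kcal/mol, are about the same.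

One comparison of barriers remains for me to place. The barrier in electronic energy above the reactant at its lowest located minimum at B3LYP-D3(BJ)/def2-SVP in the gas phase on the chair path, 28.3 kcal/mol, is lower than that on the boat path, 30.8 kcal/mol.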